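`C[Si](C)(C)[N:2]=[N+:5]=[N-:9].N#C[C:4](C#N)=[CH2:7]>>C[Si](C)(C)[N:2]1[N:5]=[N:9][C:4](C#N)(C#N)[CH2:7]1`

`Fc1ccc([N:2]=[N+:5]=[N-:9])cc1.N#C[C:4](C#N)=[CH2:7]>>N#C[C:4]1(C#N)[N:9]=[N:5][N:2](c2ccc(F)cc2)[CH2:7]1`

One class holds both reactions shown: taken from left to right as drawn, either one is a 1,3-dipolar cycloaddition of an azide to an alkene.

The single change between the two structures is the group on N2: a trimethylsilyl group in the trimethylsilyl member, a 4-fluorophenyl group in the 4-fluorophenyl member. On the left-hand side of each reaction stand two molecules. One is an azide, the chain N2, N5, N9, with a positive formal charge on N5 and a negative one on N9. The other is an alkene, C4 double-bonded to C7, with two cyano groups on C4 and two hydrogens on C7. On the right-hand side stands one molecule, built on a ring of five atoms: N2, N5, N9, C4 and C7. It carries no formal charges. The ring holds two bonds that the left-hand side lacks, N2-C7 and N9-C4. In the drawing of both members, no connection between two atoms is gone: C7-C4 drops to a single bond, and N2-N5 drops to a single bond. The changed group sits directly on N2, an atom whose bonds change, on both sides of each reaction. On the left-hand side N2 is the azide end that bears it; on the right-hand side N2 is a ring atom bonded to the group, N5 and C7. In the trimethylsilyl member, silicon is the atom attached to N2. In the 4-fluorophenyl member, a carbon of the phenyl ring is attached to N2, and fluorine stands on the ring position opposite that carbon.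

The structures of reactants and products were optimised once, at B3LYP-D3(BJ)/def2-SVP, and both levels use them; right-hand side less left-hand side, taken between the separate, relaxed molecules of the two sides: that is either member's reaction energy; only the level changes; the reaction energies stay electronic and in the gas phase; lower means more negative or less positive, and a lower member is named only where the two differ by more than 1.0 kcal/mol.

At B3LYP-D3(BJ)/def2-SVP the trimethylsilyl member shows a reaction energy of -12.3 kcal/mol, the 4-fluorophenyl member one of -16.4 kcal/mol; the 4-fluorophenyl member's reaction energy is the lower of the two, by 4.1 kcal/mol.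

Taken at ωB97M-V/def2-TZVP, the reaction energy is -16.3 kcal/mol in the trimethylsilyl member's case and -20.2 kcal/mol in the 4-fluorophenyl member's; the 4-fluorophenyl member's reaction energy is the lower of the two, by 3.9 kcal/mol.

On paper, the 4-fluorophenyl member's reaction forwards and the trimethylsilyl member's backwards add up to an exchange, whose energy is the 4-fluorophenyl member's reaction energy less the trimethylsilyl member's.

The trimethylsilyl member's reaction energy shifts by -4.0 kcal/mol between B3LYP-D3(BJ)/def2-SVP and ωB97M-V/def2-TZVP; the 4-fluorophenyl member's shifts by -3.8 kcal/mol; with its sign, the difference is -4.1 kcal/mol before and -3.9 kcal/mol after the change, 0.2 kcal/mol apart.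

The count for this class covers 490 pairs built from 505 reactions: this change of level shifts a reaction energy by 2.9 kcal/mol and the difference within a pair by 0.4 kcal/mol, median sizes; in eight pairs out of ten the difference changes by at most 0.9 kcal/mol; of 350 pairs with a lower member at B3LYP-D3(BJ)/def2-SVP, that member is still the lower at ωB97M-V/def2-TZVP in 297, the other one in 3, and the call is too close in 50; that count includes this pair.

In the case of one more pair from this class, carry the difference at B3LYP-D3(BJ)/def2-SVP over unchanged; eight times out of ten the difference at ωB97M-V/def2-TZVP lies within 0.9 kcal/mol of that; the ranking is kept in 297 of 350 ranked pairs; the 0.4 kcal/mol of a difference compares with 2.9 kcal/mol for a reaction energy on its own: at least double; agreement between the two settings is counted; the accuracy of either level is a separate matter.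

This pair's own difference changes by 0.2 kcal/mol between the two settings, within the rule's 0.9 kcal/mol; at B3LYP-D3(BJ)/def2-SVP as at ωB97M-V/def2-TZVP, the lower reaction energy belongs to the 4-fluorophenyl member.

How often such an estimate holds was counted on some computed cases of the class; for further cases it may hold less often.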